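`[N-:7]=[N+:2]=[O:6].CC(=O)OC[CH:1]=[C:9](C)C`

On the alkene as drawn, two methyl groups sit on C9, while C1 carries one hydrogen and a methylene group joined to the oxygen of an acetate: `[N-:7]=[N+:2]=[O:6].CC(=O)OC[CH:1]=[C:9](C)C>>CC(=O)OC[C@H:1]1[N:7]=[N:2][O:6][C:9]1(C)C`. As drawn, from left to right, this step is a 1,3-dipolar cycloaddition of nitrous oxide to an alkene.

The alkene partner, `CC(=O)OC[CH:1]=[C:9](C)C`, is an acetate ester. Its carbon-carbon double bond, C9-C1, is the one that reacts. The ester group sits on the methylene next to C1, and the drawing leaves it unchanged. C9 bears no hydrogen. The other molecule, `[N-:7]=[N+:2]=[O:6]`, is a chain of three atoms: N7, N2 and O6. As drawn, N2 in the middle has a formal positive charge, N7 at one end has a formal negative charge, and O6 at the other end has no formal charge. N2 is drawn with a double bond to each neighbour.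

Two bonds form, and both run between the two molecules. O6-C9 forms, joining the oxygen end of the chain to the carbon with the two methyl groups. N7-C1 forms, joining the nitrogen end of the chain to the carbon with the hydrogen and the methylene group. In the same step, O6-N2 drops to a single bond and C9-C1 drops to a single bond. Nothing leaves: every atom of both molecules is present in the product, and no hydrogen changes place. At the saddle point, the reacting atoms N7, N2, O6, C9 and C1 form a ring of five atoms.

The product, `CC(=O)OC[C@H:1]1[N:7]=[N:2][O:6][C:9]1(C)C`, is one molecule with a new five-membered ring of two carbons, two nitrogens and one oxygen, and it carries no formal charges. C9 now bears O6 beside its two methyl groups. C1 now bears N7 beside its hydrogen and the methylene group with the ester, and it is drawn as a stereocentre.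

Counted from the separated molecules; in this class two molecules meet at the saddle point; all at B3LYP-D3(BJ)/def2-SVP, geometries and harmonic frequencies too, as ideal gases at 298.15 K and 1 atm each. The Gibbs free energy of activation is the electronic barrier plus the changes in zero-point energy and thermal enthalpy, plus the entropy term, which is minus the temperature times the change in entropy. In electronic energy 23.4 kcal/mol, in free energy 35.6 kcal/mol: this reaction's correction comes to +12.2 kcal/mol. Two molecules become one unit at the saddle point, so free motion turns into vibration: the entropy term alone comes to +12.3 kcal/mol. Four in five of 76 counted reactions of the class show a correction from +11.7 kcal/mol to +12.3 kcal/mol, median +12.0 kcal/mol; here it lies inside that range. Adding 12.0 kcal/mol to the electronic barrier of each of these reactions gave the one in free energy to within 0.3 kcal/mol in at least four cases in five: the margin to keep. Here: 23.4 kcal/mol plus 12.0 kcal/mol makes 35.4 kcal/mol, against 35.6 kcal/mol computed: 0.2 kcal/mol apart, inside the margin.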